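Let us start with what sits on the reacting atoms in `CC/[CH:1]=[CH:8]/[CH:7]=[CH2:5].CC(=O)OC[CH:2]=[O:6]>>CC[C@H:1]1[CH:8]=[CH:7][CH2:5][O:6][C@@H:2]1COC(C)=O`. C1 carries an ethyl group, C5 is a methylene end, and C8 and C7 between them carry only hydrogen. On the other partner C2 is the aldehyde carbon, and it carries the acetoxymethyl group and a double bond to O6.

Now we draw the new bonds: C1-C2 forms and C5-O6 forms. C1-C8 drops to a single bond, C7-C5 drops to a single bond, C2-O6 drops to a single bond, and C8-C7 rises to a double bond. The product `CC[C@H:1]1[CH:8]=[CH:7][CH2:5][O:6][C@@H:2]1COC(C)=O` holds a six-membered ring of C1, C8, C7, C5, O6 and C2, with the ethyl group still on C1 and the acetoxymethyl group still on C2.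

The step drawn here, read from left to right, is a hetero-Diels-Alder reaction of a diene with a heterodienophile.

What should these structures do? The forecaster reasoned that an unactivated carbonyl would be a poor partner for a diene with only a weakly donating alkyl group. It reasoned that the ester oxygen on the neighbouring carbon should help the carbonyl a little, but that the effect would stay modest. The forecaster expected a barrier somewhat above an all-carbon case because the oxygen end would form late. The forecaster judged that trading a carbon-oxygen pi bond and a carbon-carbon pi bond for two new single bonds would be exothermic. It reasoned that the strong carbonyl pi bond would keep the exothermicity below the all-carbon case.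

Before we write any energy, the level is ωB97M-V/def2-TZVP//B3LYP-D3(BJ)/def2-SVP in the gas phase, the energies are given in electronic energy and a barrier is counted from the separated molecules, unless something else is named. For this exo path the calculation finds a barrier of 26.7 kcal/mol at ωB97M-V/def2-TZVP//B3LYP-D3(BJ)/def2-SVP in the gas phase, in electronic energy, above the separated molecules. The blind forecast of 28.0 kcal/mol for the barrier in electronic energy above the separated molecules at ωB97M-V/def2-TZVP//B3LYP-D3(BJ)/def2-SVP in the gas phase lies 1.3 kcal/mol over the calculated value and counts as a hit.

Where do we count from? The two partners also form a complex at the reactant end of the path, and the same saddle point then carries a barrier of 29.0 kcal/mol at ωB97M-V/def2-TZVP//B3LYP-D3(BJ)/def2-SVP in the gas phase, in electronic energy, above the complex of the two partners. Counted from the complex of the two partners the barrier in electronic energy at B3LYP-D3(BJ)/def2-SVP in the gas phase is 4.3 kcal/mol higher than counted from the separated molecules. The depth of the complex is no sharp number here: in a double-zeta basis close partners borrow each other's basis functions, and that lowers both the complex and the transition state by a few kcal/mol against the separated molecules.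

Now we keep the structures and change the method. Side by side, one set of structures, the saddle point and the minima on both sides as optimised at B3LYP-D3(BJ)/def2-SVP, gives a barrier in electronic energy above the separated molecules in the gas phase of 19.8 kcal/mol at B3LYP-D3(BJ)/def2-SVP, 24.2 kcal/mol at B3LYP-D3(BJ)/def2-TZVP, 23.6 kcal/mol at ωB97X-D/def2-SVP and 26.7 kcal/mol at ωB97M-V/def2-TZVP. Staying with one functional and enlarging the basis, going from B3LYP-D3(BJ)/def2-SVP to B3LYP-D3(BJ)/def2-TZVP//B3LYP-D3(BJ)/def2-SVP, in electronic energy in the gas phase, raises the barrier, counted from the separated molecules, by 4.4 kcal/mol. Staying with the small basis and changing the functional, going from B3LYP-D3(BJ)/def2-SVP to ωB97X-D/def2-SVP//B3LYP-D3(BJ)/def2-SVP, in electronic energy in the gas phase, raises the barrier, counted from the separated molecules, by 3.8 kcal/mol.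

Last come the solvent shifts, one pair of models at a time. The barrier, counted from the separated molecules, rises by 2.5 kcal/mol on the way from the gas phase into a conductor-like polarizable continuum model of acetonitrile, at B3LYP-D3(BJ)/def2-SVP, in electronic energy. Next to it, the barrier, counted from the separated molecules, rises by 2.7 kcal/mol on the way from the gas phase into the SMD (solvation model based on density) continuum model of acetonitrile, at B3LYP-D3(BJ)/def2-SVP, in electronic energy. We turn to the second solvent. The barrier, counted from the separated molecules, rises by 1.3 kcal/mol on the way from the gas phase into a conductor-like polarizable continuum model of toluene, at B3LYP-D3(BJ)/def2-SVP, in electronic energy. Next to it, the barrier, counted from the separated molecules, rises by 2.0 kcal/mol on the way from the gas phase into the SMD (solvation model based on density) continuum model of toluene, at B3LYP-D3(BJ)/def2-SVP, in electronic energy.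

That leaves the place where the step leads.
The path ends with a -16.9 kcal/mol reaction energy at B3LYP-D3(BJ)/def2-SVP in the gas phase, in electronic energy, between the minima at the two ends of the path.
The step also shows a -18.9 kcal/mol reaction energy at ωB97M-V/def2-TZVP//B3LYP-D3(BJ)/def2-SVP in the gas phase, in electronic energy, between the minima at the two ends of the path.
The two sides differ by a -26.6 kcal/mol reaction energy at ωB97M-V/def2-TZVP//B3LYP-D3(BJ)/def2-SVP in the gas phase, in electronic energy, between the separate, relaxed molecules of the two sides.
The blind forecast of -20.0 kcal/mol for the reaction energy in electronic energy between the separate, relaxed molecules of the two sides at ωB97M-V/def2-TZVP//B3LYP-D3(BJ)/def2-SVP in the gas phase lies 6.6 kcal/mol over the calculated value.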